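Take this reaction with me, atom by atom: `ClC(Cl)(Cl)[C:2]([O:1][C@@H:8](c1ccccn1)[CH:3]=[CH2:6])=[NH:5]>>ClC(Cl)(Cl)[C:2](=[O:1])[NH:5][CH2:6]/[CH:3]=[CH:8]\c1ccccn1`. What strikes someone who has only these structures to go on? The forecaster reasoned that the trichloromethyl group would pull electron density from C2 and would make the imidate nitrogen a soft nucleophile. It reasoned that the pyridyl group on C8 would stabilise positive charge there as the carbon-oxygen bond lengthened.

As drawn, from left to right, this step is a [3,3]-sigmatropic rearrangement of an allylic imidate to an amide (the Overman type).

Now read the drawing with me. C2 carries the trichloromethyl group, O1 and N5. O1 links C2 to C8, and C8 bears the pyridine ring, a hydrogen and C3. C3 and C6 are joined by a double bond at the end of the chain. On the product side, N5 is bonded to C6 and O1 stands on C2 as a carbonyl oxygen. So N5-C6 forms and O1-C8 breaks. You can also see that C2-O1 rises to a double bond, N5-C2 drops to a single bond, C8-C3 rises to a double bond and C3-C6 drops to a single bond.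

Where should the saddle point lie, then? The forecaster reasoned that those two groups would push it toward an ionic, dissociative geometry. It expected bond breaking to run ahead of bond making. The forecaster expected O1-C8 to be long at the transition state and N5-C6 to be fairly long as well. The forecaster judged that this uneven progress would keep the transition state central in its bond distances. And the barrier? The forecaster assumed a typical gas-phase height for rearrangements of trichloroacetimidates. It reasoned that the conjugating pyridyl group would take some of that height away, and that the cis geometry of the product would add a little back.

Now open the calculation. What sort of point have we reached? The saddle point has a single imaginary frequency of 347i cm-1. Its reacting atoms form a ring of six atoms in a chair, lying roughly as in the chair form of cyclohexane.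

Begin with the bond that breaks. Follow it along the path and you meet O1-C8 at 1.43 Å at the reactant end of the path, then O1-C8 at 1.96 Å at the transition state. The forecast of 2.20 Å for O1-C8 is 0.24 Å longer than the calculated value. What of the bond that forms? Start from the product and walk back: you meet N5-C6 at 1.44 Å at the product end of the path, then N5-C6 at 2.35 Å at the transition state. On that distance, the forecast of 2.10 Å for N5-C6 is 0.25 Å shorter than the calculated value.

You need a scale for the next question: the charges are IAO charges and the bond orders are of Wiberg's kind, in the IAO basis, at B3LYP-D3(BJ)/def2-SVP. How far has each bond come at the saddle point? You read off a bond order of 0.38 for O1-C8 at the transition state and a bond order of 0.22 for N5-C6. O1-C8 stands at 58% of its change in bond order, and N5-C6 stands at 21% of its change in bond order. The two forming and breaking bonds have made 40% of their change in bond order on average. So where does that leave the saddle point? The blind forecast that the transition state would be central does not hold: the saddle point is early.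

Go on to the sequence. The path has a single stage, and along the path O1-C8 changes before N5-C6. What of the other bonds in the ring? Around the amide side you find a bond order of 1.35 for C2-O1 at the transition state and a bond order of 1.62 for N5-C2. Along the carbon chain you find a bond order of 1.30 for C8-C3 and a bond order of 1.61 for C3-C6. Charges are worth a look beside their starting values. You read -0.33 e on O1 at the reactant end of the path and -0.44 e on O1 at the transition state. For C6 the pair is -0.29 e on C6 at the reactant end of the path and -0.15 e on C6 at the transition state.

Now the energies, whose convention you need: here the level is PBE0-D3(BJ)/def2-TZVP//B3LYP-D3(BJ)/def2-SVP in the gas phase, energies are told in electronic energy and a barrier is measured from the reactant at its lowest located minimum, save where something else is named. Where does the path end? The step comes with a -25.1 kcal/mol reaction energy in electronic energy between the reactant and the product, each at its lowest located minimum at PBE0-D3(BJ)/def2-TZVP//B3LYP-D3(BJ)/def2-SVP in the gas phase. How high is the climb to the saddle point? With the saddle point and the minima on both sides kept as optimised at B3LYP-D3(BJ)/def2-SVP, the barrier in electronic energy above the reactant at its lowest located minimum in the gas phase comes to 27.0 kcal/mol at B3LYP-D3(BJ)/def2-SVP, 25.6 kcal/mol at B3LYP-D3(BJ)/6-31G(d), 27.3 kcal/mol at B3LYP-D3(BJ)/def2-TZVP, 33.6 kcal/mol at ωB97X-D/6-311+G(d,p) and 31.9 kcal/mol at PBE0-D3(BJ)/def2-TZVP. The blind forecast of 26.0 kcal/mol for the barrier in electronic energy above the reactant at its lowest located minimum at PBE0-D3(BJ)/def2-TZVP//B3LYP-D3(BJ)/def2-SVP in the gas phase lies 5.9 kcal/mol under the calculated value.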